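`c1n[nH][cH:1]c1[NH2:10]` is the starting structure of the first reaction, and `O[c:6]1[c:8](O)[c:4](O)[nH][c:9]1O` is the starting structure of the second reaction. Take nothing on trust, not even the names, and read each drawing atom by atom. The drawing of the first reaction is a ring of five atoms, three carbons and two nitrogens, with the two nitrogens next to each other. One ring nitrogen bears a hydrogen and the other bears none, and a ring of that make-up is a pyrazole. C1 is the ring carbon beside the nitrogen that bears a hydrogen, and C1 carries H1. The other ring neighbour of C1 carries an amino group, whose nitrogen is N10. The third ring carbon, unlabelled, stands between that substituted carbon and the nitrogen without a hydrogen, and it carries a plain hydrogen of its own. Now count the bonds to hydrogen, writing in those the shorthand leaves out: two on N10, one on the ring nitrogen, one on C1, one on the third carbon. Five in all.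

The drawing of the second reaction is also a ring of five atoms, but this time four carbons and one nitrogen, and that nitrogen bears a hydrogen: a pyrrole. Going round from the nitrogen, the ring runs through C9, C6, C8 and C4, and C4 is bonded to the nitrogen. Each of these four carbons carries a hydroxy group, and none of them carries a hydrogen. The same count, done honestly, gives four bonds to hydrogen on the oxygens and one on the ring nitrogen. Five again.

Then the far end of each arrow. `c1n[nH][c-:1]c1[NH3+:10]` is the end of the first reaction. The ring has the same five atoms in the same order, and one hydrogen has moved. C1-H1 breaks and N10-H1 forms. H1 goes from one heavy atom to another, and both of those heavy atoms are attached to the same ring carbon. N10 now carries three hydrogens and a formal plus charge, and C1 carries no hydrogen and a formal minus charge. Those two charges, one ring carbon apart, are new: the starting drawing has neither of them. The molecule as a whole stays neutral. The count of bonds to hydrogen stays at five, three on N10, one on the ring nitrogen and one on the third carbon, and N10-H1 is the new one among them.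

`O[C:6]1=[C:8](O)[C:4]2(O)N[C:9]12O` is the end of the second reaction, and here the ring itself is rebuilt. C9-C4 forms, between the two carbons that stood on either side of the nitrogen. In the same step C9-C6 drops to a single bond, C4-C8 drops to a single bond, and C6-C8 rises to a double bond. The product has two rings sharing one bond, a three-membered ring and a four-membered ring. The nitrogen, C4 and C9 make up one of them; C4, C8, C6 and C9 make up the other. C9 and C4 each end with four single bonds: to each other, to the nitrogen, to a hydroxy oxygen and to one further ring carbon. C6 and C8 keep their hydroxy groups and share the one double bond left in the drawing. The nitrogen keeps its hydrogen, the four oxygens keep theirs, and the count of bonds to hydrogen ends where it began, at five, with the same five bonds.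

Side by side, the drawings share a few plain things. Each starts from a ring of five atoms with a hydrogen on a ring nitrogen, and that hydrogen stays put in both. Each has five bonds to hydrogen at the start and five at the end. Beyond that the drawings differ in much. The pyrazole has two ring nitrogens and one amino group; the pyrrole has one ring nitrogen and four hydroxy groups. The first reaction keeps its single ring and ends with two formal charges; the second reaction ends with two rings and with no formal charge anywhere. The first reaction trades one bond to hydrogen for another; the second reaction joins two ring carbons and leaves every hydrogen alone. With both drawings read, in the first reaction a hydrogen is among the atoms whose bonds form or break, in the second reaction none is; both start from one molecule and end as one; the two are paired because their electronic barriers lie within 5.0 kcal/mol, their heavy atoms within three, they share no molecule and are not of one class.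

Each barrier is counted from the minimum at the reactant end of the path; all stand at ωB97M-V/def2-TZVP on geometries from B3LYP-D3(BJ)/def2-SVP in the gas phase. A frequency calculation at B3LYP-D3(BJ)/def2-SVP gives the zero-point and thermal terms; the temperature is 298.15 K. The barrier of the first reaction, kind by kind, in kcal/mol: 73.3 (electronic energy), 70.6 (with zero-point energy), 70.2 (enthalpy), 70.8 (free energy, harmonic, 1 atm), 70.8 (free energy, low modes after Grimme, 1 M). From electronic energy to free energy, the second reaction's barrier in kcal/mol reads 77.1 (electronic energy), 75.7 (zero-point energy added), 75.1 (enthalpy), 76.3 (free energy, harmonic, 1 atm), 76.4 (free energy, low modes after Grimme, 1 M).

Back at the drawings, the left of each arrow shows one ring with its substituents, the pyrazole in one case and the pyrrole in the other. Moving the standard state from 1 atm to 1 M leaves both free-energy barriers as they are: in each reaction one species goes in and one saddle point comes out. The low modes' treatment after Grimme moves the first reaction's barrier by 0.0 and the second's by +0.1 kcal/mol in the last step, apart from the standard state.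

The second reaction's barrier is the higher in both: by 3.8 kcal/mol in electronic energy and by 5.6 kcal/mol in free energy (low modes after Grimme, 1 M), a gap wider by 1.8 kcal/mol. Zero-point energy gives -1.3, the step to enthalpy +0.2, the step to free energy -0.6 and the last step -0.1 kcal/mol to the first reaction's barrier less the second's: in sum -1.8 kcal/mol, from -3.8 kcal/mol in electronic energy to -5.6 kcal/mol in free energy (low modes after Grimme, 1 M); a plus raises the first reaction's barrier against the second's. No other step moves the gap as far as zero-point energy does; among pairs of this kind (a hydrogen at the changing bonds in one reaction alone; both from one molecule to one) drawn as this one is, computed alike, in which one step leads at all, it is that step in 74 of every 100. Zero-point energy shifts the first reaction's barrier by -2.7 and the second reaction's by -1.4 kcal/mol; 1.3 kcal/mol lies between the two steps, and the lower one is the first reaction's.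

C1-H1 sits on the pyrazole ring, at the carbon beside the ring nitrogen that bears a hydrogen, with the amino-bearing carbon as its other ring neighbour. In the optimised structures, above 2,500 cm-1 the first reaction has five modes in the reactant and four at the saddle point, the second five and five; in both the first count equals the number of bonds to hydrogen atoms; the first reaction has one such mode fewer at its saddle point and one bond to hydrogen that breaks, C1-H1; the second reaction has none fewer and none that breaks. Sorted into stretches of bonds to hydrogen and everything else, the first reaction's zero-point step has -5.0 from the modes above 2,500 cm-1 and +2.3 kcal/mol from all other modes together, the second's -0.3 and -1.1 kcal/mol: the part of the modes above 2,500 cm-1 is the lower in the first reaction, by 4.7 kcal/mol. For the pyrazole and the pyrrole side by side, the zero-point step is the lower where a hydrogen is among the atoms whose bonds form or break, as in 79 of 100 pairs of this kind; here every pair of the kind is counted, whichever step leads, and only the two zero-point steps are compared. Stretches of bonds to hydrogen make up the modes above 2,500 cm-1; the first reaction's saddle point has one such stretch fewer than the reactant, that of the bond to hydrogen that breaks, and that stretch's zero-point energy comes off the barrier; the modes above 2,500 cm-1 put 4.7 kcal/mol between the two zero-point steps, and all other modes together take back 3.4 kcal/mol of it.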